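`O=[c:3]1[o:1][n:6][c:5](-[c:4]2ccc(Cl)s2)[o:2]1`

The reactant is a five-membered ring carrying a chlorinated thiophene. C3 bears a carbonyl oxygen and stands between O1 and O2. O1 is tied to N6, and C5 stands between N6 and O2. C5 also holds the thiophene through C4, and the chlorine sits on the other carbon next to sulfur.

The step as drawn is `O=[c:3]1[o:1][n:6][c:5](-[c:4]2ccc(Cl)s2)[o:2]1>>O=[C:3]=[O:1].Clc1cc[c:4]([N:6]=[C:5]=[O:2])s1`. C4-N6 forms, while C4-C5, N6-O1 and C3-O2 break. C3 leaves with O1 and its carbonyl oxygen as carbon dioxide, and the thiophene ends up on the nitrogen of an isocyanate.

As drawn, from left to right, this step is a loss of carbon dioxide from a dioxazolone to an isocyanate (the Lossen type).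

The forecaster reasoned that cleaving the weak N6-O1 bond would govern the barrier, and that the thiophene ring would have to bridge C5 and N6. It argued that an electron-rich thiophene ring should migrate well. It expected the chlorine to have a small net effect on the migration. The forecaster judged that loss of carbon dioxide with migration would be more demanding than simple ring opening, because several bonds would have to reorganise together. The forecaster expected the products to lie below the reactant, because a cyclic system with a weak nitrogen-oxygen bond would give way to carbon dioxide and a conjugated isocyanate.

Barriers are counted from the reactant at its lowest located minimum; unless something else is named they are given in electronic energy, in the gas phase, at ωB97M-V/def2-TZVP//B3LYP-D3(BJ)/def2-SVP.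

The calculation gives the step a barrier of 44.0 kcal/mol in electronic energy above the reactant at its lowest located minimum at ωB97M-V/def2-TZVP//B3LYP-D3(BJ)/def2-SVP in the gas phase. The blind forecast of 38.0 kcal/mol for the barrier in electronic energy above the reactant at its lowest located minimum at ωB97M-V/def2-TZVP//B3LYP-D3(BJ)/def2-SVP in the gas phase came out 6.0 kcal/mol too low.

Zero-point energy comes next, with a barrier of 41.1 kcal/mol in electronic energy with zero-point energy above the reactant at its lowest located minimum at ωB97M-V/def2-TZVP//B3LYP-D3(BJ)/def2-SVP in the gas phase. Then stands a barrier of 41.7 kcal/mol in enthalpy above the reactant at its lowest located minimum at ωB97M-V/def2-TZVP//B3LYP-D3(BJ)/def2-SVP in the gas phase. Free energy enters as a barrier of 40.1 kcal/mol in free energy (harmonic, 1 atm) above the reactant at its lowest located minimum at ωB97M-V/def2-TZVP//B3LYP-D3(BJ)/def2-SVP in the gas phase. With the standard state changed, the figure is a barrier of 40.1 kcal/mol in free energy (harmonic, 1 M) above the reactant at its lowest located minimum at ωB97M-V/def2-TZVP//B3LYP-D3(BJ)/def2-SVP in the gas phase.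

The treatment of low modes after Grimme gives each vibration an entropy between that of a harmonic oscillator and that of a free rotor, the softer the vibration the closer to the rotor, while zero-point energy and enthalpy stay harmonic. This treatment gives a barrier of 40.3 kcal/mol in free energy (low modes after Grimme, 1 atm) above the reactant at its lowest located minimum at ωB97M-V/def2-TZVP//B3LYP-D3(BJ)/def2-SVP in the gas phase. On the other standard state it gives a barrier of 40.3 kcal/mol in free energy (low modes after Grimme, 1 M) above the reactant at its lowest located minimum at ωB97M-V/def2-TZVP//B3LYP-D3(BJ)/def2-SVP in the gas phase.

The count can start from another zero as well. The saddle point then stands at a barrier of 43.3 kcal/mol in electronic energy above the minimum at the reactant end of the path at ωB97M-V/def2-TZVP//B3LYP-D3(BJ)/def2-SVP in the gas phase.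

Now to where the step leads. The path has a reaction energy of -39.0 kcal/mol in electronic energy between the minima at the two ends of the path at ωB97M-V/def2-TZVP//B3LYP-D3(BJ)/def2-SVP in the gas phase. It also shows a reaction energy of -44.3 kcal/mol in electronic energy between the minima at the two ends of the path at B3LYP-D3(BJ)/def2-SVP in the gas phase. The products give a reaction energy of -35.8 kcal/mol in electronic energy between the separate, relaxed molecules of the two sides at ωB97M-V/def2-TZVP//B3LYP-D3(BJ)/def2-SVP in the gas phase. The blind forecast of -68.0 kcal/mol for the reaction energy in electronic energy between the separate, relaxed molecules of the two sides at ωB97M-V/def2-TZVP//B3LYP-D3(BJ)/def2-SVP in the gas phase came out 32.2 kcal/mol too low.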